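Notes to self on this step, reading the drawing `F/[CH:1]=[C:8](c1ccccc1)/[CH:4]=[CH:2]\[CH:7]=[CH:3]/[CH3:5]>>F[CH2:1]/[C:8](c1ccccc1)=[CH:4]\[CH:2]=[CH:7]/[CH:3]=[CH2:5]`: fluorine sits on C1, which also carries one hydrogen; a phenyl ring sits on the neighbouring C8; and C5, at the other end of the chain, is a methyl carbon.

As drawn, from left to right, this step is a [1,7]-sigmatropic hydrogen shift.

The reactant is an open chain of seven carbons, running C1, C8, C4, C2, C7, C3, C5, with the phenyl ring as a branch on C8. C8 has no hydrogen of its own, and C4, C2, C7 and C3 carry one each. Three double bonds alternate with single bonds along the chain: C1-C8, C2-C4 and C3-C7 are the double ones, C8-C4 and C2-C7 are the single ones between them, and C3-C5 is the single bond out to the methyl carbon. H5 is one of the three hydrogens on C5. C1 and C5 are the two chain ends, and the hydrogen passes from one to the other: H5-C5 breaks and H5-C1 forms. Along the chain, C8-C1, C2-C4 and C3-C7 each drop to a single bond, while C4-C8, C7-C2 and C5-C3 each rise to a double bond. Fluorine stays on C1, the phenyl ring stays on C8, and the bonds of that ring stay as drawn. New in the product: C1 now bears fluorine and two hydrogens, making a fluoromethyl group on C8, and C5 is a terminal methylene carbon with two hydrogens.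

Electronic energies in the gas phase, barriers from the reactant at its lowest located minimum; both levels on geometries from B3LYP-D3(BJ)/def2-SVP.

At B3LYP-D3(BJ)/def2-SVP this step's barrier is 22.9 kcal/mol, at B3LYP-D3(BJ)/def2-TZVP 24.8 kcal/mol: a move by +1.9 kcal/mol.

The 151 steps of its class computed alike show +2.1 kcal/mol in the median for that change, eight of ten between +1.8 kcal/mol and +2.7 kcal/mol: this step lies inside that span.

The barrier at B3LYP-D3(BJ)/def2-SVP with the class's median added came within 0.6 kcal/mol of the barrier at B3LYP-D3(BJ)/def2-TZVP in eight of ten or more of these steps: allow for as much on a next step of the class.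

For this step the sum is 25.0 kcal/mol and the barrier at B3LYP-D3(BJ)/def2-TZVP 24.8 kcal/mol: 0.2 kcal/mol apart, within the allowance.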